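Everything in this step can be read from the structures as drawn: `CCC/[N:7]=[C:1](C)/[CH:2]=[C:5](/C)[O:8][C:9](C)=O>>CCC[N:7](/[C:1](C)=[CH:2]\[C:5](C)=[O:8])[C:9](C)=O`. On the left, N7 carries a propyl group and is double-bonded to C1, which bears a methyl group. C1 is joined by a single bond to C2, a carbon with one hydrogen, and C2 is double-bonded to C5. C5 bears another methyl group and O8, and O8 carries the acetyl group, whose carbonyl carbon is C9. On the right, the acetyl group stands on N7, and O8 is a carbonyl oxygen on C5. Comparing the two sides, N7-C9 forms and O8-C9 breaks. C1-C2 rises to a double bond, and so does C5-O8. N7-C1 drops to a single bond, and so does C2-C5. The step drawn here, read from left to right, is a 1,5-shift of an acyl group from oxygen to nitrogen.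

How high is the barrier of this step? From which starting point is it counted, and what becomes of the number when that starting point or the level of theory changes? For the energies, what follows is electronic energy at ωB97M-V/def2-TZVP on geometries from B3LYP-D3(BJ)/def2-SVP in the gas phase wherever nothing else is named, with each barrier counted from the reactant at its lowest located minimum. For the passage of C9 from O8 to N7, the calculation finds a barrier in electronic energy above the reactant at its lowest located minimum at ωB97M-V/def2-TZVP//B3LYP-D3(BJ)/def2-SVP in the gas phase that comes to 8.3 kcal/mol.

The path offers a starting point of its own, because it ends on the reactant side in a minimum of its own. Counted from that end of the path, the same saddle point has a barrier in electronic energy above the minimum at the reactant end of the path at ωB97M-V/def2-TZVP//B3LYP-D3(BJ)/def2-SVP in the gas phase that comes to 7.1 kcal/mol.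

What do other levels give on unchanged structures? Keeping the structures of the saddle point and of the minima on both sides as B3LYP-D3(BJ)/def2-SVP gave them, the barrier in electronic energy above the reactant at its lowest located minimum in the gas phase is 6.5 kcal/mol at B3LYP-D3(BJ)/def2-SVP, 8.8 kcal/mol at M06-2X/def2-TZVP, 4.8 kcal/mol at PBE0-D3(BJ)/def2-SVP, 7.4 kcal/mol at ωB97X-D/def2-SVP and 8.3 kcal/mol at ωB97M-V/def2-TZVP. Each of these levels can also be set against the one that supplied the geometries. Set against B3LYP-D3(BJ)/def2-SVP, M06-2X/def2-TZVP//B3LYP-D3(BJ)/def2-SVP raises the barrier, counted from the reactant at its lowest located minimum, by 2.3 kcal/mol, both in electronic energy in the gas phase. Next, set against B3LYP-D3(BJ)/def2-SVP, PBE0-D3(BJ)/def2-SVP//B3LYP-D3(BJ)/def2-SVP lowers the barrier, counted from the reactant at its lowest located minimum, by 1.7 kcal/mol, both in electronic energy in the gas phase. Finally, set against B3LYP-D3(BJ)/def2-SVP, ωB97X-D/def2-SVP//B3LYP-D3(BJ)/def2-SVP moves the barrier, counted from the reactant at its lowest located minimum, by 0.8 kcal/mol, which counts as about the same, both in electronic energy in the gas phase.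

Where does the step lead once the saddle point is passed? The step shows a -10.7 kcal/mol reaction energy in electronic energy between the minima at the two ends of the path at B3LYP-D3(BJ)/def2-SVP in the gas phase. The step has a -9.8 kcal/mol reaction energy in electronic energy between the minima at the two ends of the path at ωB97M-V/def2-TZVP//B3LYP-D3(BJ)/def2-SVP in the gas phase.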